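Student: Which bonds change when this allylic sulfoxide rearranges, and what is the product?

Tutor: Look at what sits around the reacting atoms in `CC(C)[C:7](=[CH2:9])[CH2:8][S@@:1](C)=[O:4]>>CC(C)[C:7]([CH2:9][O:4][S:1]C)=[CH2:8]`: a methyl group on S1 and an isopropyl group on C7. The step drawn here, read from left to right, is a [2,3]-sigmatropic rearrangement of an allylic sulfoxide or selenoxide (the Mislow-Evans type). The reactant is a sulfoxide in which S1 is double-bonded to O4 and single-bonded to C8, a methylene joined to C7. C7 is double-bonded to C9, a terminal methylene. S1 is drawn as a stereocentre here. The product is a sulfenate ester, in which O4 stands between C9 and S1, and S1 carries no stereo mark. C8 is the terminal methylene on this side. C9-O4 is the new bond, and C8-S1 is lost. C7-C8 rises to a double bond. C9-C7 drops to a single bond, and S1-O4 drops to a single bond as well.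

Reaction energies are differences between the reactant and the product, each at its lowest located minimum; the geometries come from B3LYP-D3(BJ)/def2-SVP and stay the same at both levels; all energies are electronic energies in the gas phase. This step's reaction energy is -0.8 kcal/mol at M06-2X/def2-TZVP and 1.5 kcal/mol at ωB97M-V/def2-TZVP; the shift is +2.3 kcal/mol; the two levels give the reaction energy opposite signs. Over 139 counted steps of this class, the median shift is +1.4 kcal/mol, with eight of ten between 0.0 kcal/mol and +2.2 kcal/mol; among those counted, this step lies over that span. With a further step of this class in hand, its reaction energy at M06-2X/def2-TZVP plus 1.4 kcal/mol stands for the one at ωB97M-V/def2-TZVP, usually to within 1.4 kcal/mol, as far as that span reaches from the median; that margin is on the change of level alone. This step by the rule: -0.8 kcal/mol plus 1.4 kcal/mol comes to 0.6 kcal/mol; the value computed at ωB97M-V/def2-TZVP is 1.5 kcal/mol, 0.9 kcal/mol away, inside the margin; a step beyond the span's end nearer the median can still lie inside the margin, which is the span's longer side.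

How often such an estimate holds was counted on some computed cases of the class; for further cases it may hold less often.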